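`c1(C(F)(F)F)cc2CCCCCc2[cH:2][c:6]1[NH:4][C:3](=[O:1])[c:5]1ccc(cc1)C(C)(C)C`

I start with the rings. A benzene ring carries a tert-butyl group opposite C5, and C5 bonds to the carbonyl carbon C3. C3 holds O1 and bonds to N4. N4 holds H4 and C6. C6 belongs to a second benzene ring, with a trifluoromethyl group on one neighbouring carbon and C2 on the other. A seven-membered ring is fused at the far edge of that ring. Here is the drawing.

`c1(C(F)(F)F)cc2CCCCCc2[cH:2][c:6]1[NH:4][C:3](=[O:1])[c:5]1ccc(cc1)C(C)(C)C`

The moving part is C3-N4. The fused ring and the tert-butyl group lie at the outer ends, away from it. The step is a turn about the carbon-nitrogen bond of an N-aryl amide. I hold both benzene rings in mind and turn one against the other. The source of the energies and structures is OrbMol v2, a neural network potential. A blind forecast came first, made from the drawing alone.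

The forecaster saw the aromatic rings sitting together on one side of the amide at the start, a cis-type arrangement that forced them to twist and stack edge-on, with the trifluoromethyl group keeping the ring on N4 from lying flat. It judged the end to be the usual trans-type amide, where the ring on N4 turned its unsubstituted ortho hydrogen toward O1 and the trifluoromethyl group lay near H4, perhaps in a weak contact. Relief of that ring crowding, it reasoned, made the end the lower form. It traced the barrier to the loss of overlap between the nitrogen lone pair and the carbonyl, taking the cost from a simple secondary amide. It trimmed that cost, as N4 also shared its lone pair with an electron-poor ring and C3 was conjugated with the benzoyl ring, which left the amide resonance already weakened. Starting from the higher cis-type form took off a further share. At the transition state it pictured N4 going pyramidal and C3-N4 stretching as the bond lost its double-bond character.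

Now the calculation. How tall is the hill? The measure is gas-phase electronic energy, from the starting minimum. I find a saddle point 11.9 kcal/mol above the start. The path started from a single starting conformer. The forecast of 13.0 kcal/mol for the barrier turned out 1.1 kcal/mol too high. Counted from the start, the final form is 1.2 kcal/mol lower. The forecast of -4.0 kcal/mol for the end minus the start lay 2.8 kcal/mol too low. That leaves a barrier of 13.1 kcal/mol for the way back.

Now I walk the atoms. What sits beside O1? The side of O1 is held by H4 at the start and by C6 at the end. The dihedral angle O1-C3-N4-H4 is about 10° at the start, 72° in the transition structure and about 170° at the end. The torsion O1-C3-N4-C6 moves from about -165° through -63° at the saddle to about 0°. At the saddle point H4 and C6 straddle the carbonyl plane and lean toward O1.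

Next I read the bond lengths. C3-N4 moves from 1.38 Å through 1.45 Å in the transition state to 1.37 Å. The forecast of 1.44 Å for the axis at the saddle point ended up 0.01 Å too short. At the start C3-O1 is 1.21 Å, at the transition state 1.20 Å, at the end 1.21 Å. At the transition state C3-C5 reads 1.48 Å; it is 1.50 Å at the start and 1.50 Å at the end. I check the nitrogen too. The total of the bond angles around N4 reads about 345° at the saddle point, against 360° at the start and 359° at the end.

Then I look at the neighbouring bonds. C5-C3 turns as well on the way. N4-C6 turns as well on the way. The twist about N4-C6 (zero when flat) moves from about 45° through about 25° at the saddle to about 25°. The potential approximates ωB97M-V/def2-TZVPD. I keep one last route in mind. Just one of the two paths over the top was followed.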